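`O=[N+]([O-])c1cccc([C:3](=[O:6])[N-:5][N+:9]#[C:1]c2ccccc2)c1`

What has to be made and what has to change at C1-O6, C3-O6, N5-C3 and C1-N9 in this reaction: `O=[N+]([O-])c1cccc([C:3](=[O:6])[N-:5][N+:9]#[C:1]c2ccccc2)c1>>O=[N+]([O-])c1cccc(-[c:3]2[o:6][c:1](-c3ccccc3)[n:9][n:5]2)c1`?

As drawn, from left to right, this step is a ring closure of an N-acyl nitrile imine to a 1,3,4-oxadiazole.

C1-O6 is the bond to be made, and it is the one bond that forms. The reactant is a single molecule, and its reacting atoms make up an open chain of five: O6 is double-bonded to C3, C3 is single-bonded to N5, N5 is bonded to N9, and N9 is triple-bonded to C1. N5 carries a formal negative charge and N9 a formal positive charge. C1 bears a phenyl ring, and C3 bears a phenyl ring with a nitro group meta to C3. C1 has two neighbours in the reactant, N9 and its phenyl ring, and O6 has C3 as its sole neighbour.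

C1-O6 joins the two ends of the chain, and a five-membered ring of C3, O6, C1, N9 and N5 closes. C3-O6 drops to a single bond. N5-C3 rises to a double bond. C1-N9, a triple bond in the reactant, is a double bond in a Kekulé drawing of the product. The formal charges on N5 and N9 are absent from the product, where O6 is bonded to both C1 and C3, and each of these two ring carbons keeps its aryl substituent.

One level serves throughout, B3LYP-D3(BJ)/def2-SVP, and the energies are electronic; each barrier stands above the reactant at its lowest located minimum; every structure stays as optimised in the gas phase; a solvent model changes the energy alone.

The barrier of this step is 7.1 kcal/mol in the gas phase, 7.9 kcal/mol in a conductor-like polarizable continuum model of toluene; that makes a shift of +0.8 kcal/mol.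

In the class as counted, 134 steps, the median shift of the barrier is +0.8 kcal/mol; eight of ten lie between +0.3 kcal/mol and +1.0 kcal/mol; this step is one of the counted; it lies within that span.

For a further step that belongs to this class, add 0.8 kcal/mol to its barrier in the gas phase to estimate the one in the conductor-like model of toluene, plus or minus 0.5 kcal/mol (so far does the span reach from its median); the margin tells how well the one medium's barrier can stand in for the other's, nothing on the continuum model's accuracy; at 0.5 kcal/mol the margin is over half of the median's 0.8 kcal/mol: the rule says which way the barrier shifts rather than how far.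

For the step at hand, 7.1 kcal/mol plus 0.8 kcal/mol gives 7.9 kcal/mol, the very value computed in the conductor-like model of toluene, to the tenth; with nothing added the gap would be 0.8 kcal/mol.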